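`F[C:7]F.C[C:1](C)=[CH:5]c1ccco1`

Structures first, numbers later. I start at C7. It carries two fluorine atoms and no hydrogen, and it has no other bond as drawn. Then the alkene. Its double bond joins C1 and C5. C1 bears two methyl groups. C5 bears one hydrogen and a furan ring, attached through the ring carbon next to the oxygen. Here is the whole change as drawn: `F[C:7]F.C[C:1](C)=[CH:5]c1ccco1>>C[C:1]1(C)[C:7](F)(F)[C@H:5]1c1ccco1`. As drawn, from left to right, this step is an addition of a singlet carbene to an alkene (cyclopropanation).

Now I count what has to change. Two bonds form: C7-C1 and C7-C5. C1-C5 drops to a single bond. C7 ends up joined to both alkene carbons, so a ring closes. The drawn product holds a three-membered ring. In that ring C1 keeps its two methyl groups, C5 keeps its hydrogen and its furan ring, and C7 keeps its two fluorine atoms. The furan ring itself is drawn alike on both sides, and I leave it alone from here on. That much I can read off with no calculation at all.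

Next I need the ground rules for everything that comes. Here the level is B3LYP-D3(BJ)/def2-SVP in the gas phase, energies are told in electronic energy and a barrier is measured from the complex of the two partners, save where something else is named. By bond order is meant the Wiberg bond order in the IAO basis.

Now I walk the path from the reactant end. Where does the transition state lie? The transition state is reached at 36% of the stretch of the path in which the bonds change. How high is it? The calculation gives a barrier of 4.4 kcal/mol in electronic energy above the complex of the two partners at B3LYP-D3(BJ)/def2-SVP in the gas phase. Beside it stands a barrier of 9.9 kcal/mol in electronic energy above the complex of the two partners at ωB97M-V/def2-TZVP//B3LYP-D3(BJ)/def2-SVP in the gas phase. How far have the two forming bonds come at that saddle point? The two forming bonds have made 33% of their change in bond order at the transition state, on average: by that measure (under 40% early, over 60% late) it is early; where it lies on the way, in per cent of the stretch, is another measure.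

I fix my eye on C7 and its two partners, C1 and C5. Once 51% of the stretch of the path in which the bonds change lies behind, the electronic energy at B3LYP-D3(BJ)/def2-SVP in the gas phase has come to 1.0 kcal/mol above the complex of the two partners; C7-C1 measures 1.74 Å (bond order 0.70), C7-C5 measures 2.38 Å (0.42). Do C7-C1 and C7-C5 change together, or one after the other? Along the path C7-C5 lags behind C7-C1. At which point of the stretch is each of them midway? C7-C1 has made half of its change by 40% of the stretch of the path in which the bonds change, and C7-C5 has made half of its change by 61% of that stretch. Along the path the bonds change in one stage.

I stay with the two bonds at C7. Once 96% of the stretch of the path in which the bonds change lies behind, the electronic energy at B3LYP-D3(BJ)/def2-SVP in the gas phase has come to 30.3 kcal/mol below the complex of the two partners; C7-C1 measures 1.48 Å (bond order 0.96), C7-C5 measures 1.73 Å (0.79). At 96% of that stretch the path is not yet at its end: the energy there lies 14.3 kcal/mol above the minimum at the product end of the path. The calculation finds a -44.6 kcal/mol reaction energy in electronic energy between the minima at the two ends of the path at B3LYP-D3(BJ)/def2-SVP in the gas phase.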